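`C[C:3]1=[C:7](c2ccoc2)[CH2:9][C:1](=[O:6])[CH2:2]1>>C[C:3]([C:7](c1ccoc1)=[CH2:9])=[CH2:2].[C-:1]#[O+:6]`

`C[C:3]1=[C:7](c2ncco2)[CH2:9][C:1](=[O:6])[CH2:2]1>>C[C:3]([C:7](c1ncco1)=[CH2:9])=[CH2:2].[C-:1]#[O+:6]`

The two reactions shown share their class: either one, taken from left to right as drawn, is a cheletropic loss of carbon monoxide from a cyclic ketone to a diene.

The 3-furyl member and the oxazol-2-yl member share one core: a five-membered carbon ring that holds a ketone and one double bond, with a methyl group on one end of that double bond. The left-hand side of each reaction is that single cyclic ketone, and the right-hand side is two molecules, an open-chain diene and carbon monoxide. The bond changes are the same in both reactions. C9-C1 and C2-C1 break, and C1 and O6 stand on the right as carbon monoxide, with C1-O6 drawn as a triple bond. C7-C3, the ring double bond on the left, drops to a single bond. C9-C7 and C3-C2 are the new double bonds of the diene, which has the methylene carbons C9 and C2 at its ends. The one group that is changed is the ring on C7: a 3-furyl ring in the 3-furyl member and an oxazol-2-yl ring in the oxazol-2-yl member. On the left it sits directly on C7, an atom of the ring double bond and next to C9. On the right it sits on the same atom, now an inner carbon of the diene.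

Which member has the lower, that is the more negative, reaction energy is said only for differences above 1.0 kcal/mol; either member's reaction energy is a difference between the separate, relaxed molecules of the two sides: right-hand side less left-hand side; at neither level is a structure relaxed again: reactants and products stand as optimised at B3LYP-D3(BJ)/def2-SVP; neither the kind of energy nor the medium changes: each number is an electronic reaction energy in the gas phase.

Taken at B3LYP-D3(BJ)/def2-SVP, the reaction energy is 34.4 kcal/mol in the 3-furyl member's case and 35.8 kcal/mol in the oxazol-2-yl member's: the 3-furyl member is lower in reaction energy by 1.4 kcal/mol.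

At ωB97M-V/def2-TZVP the reaction energy of the 3-furyl member is 27.8 kcal/mol and that of the oxazol-2-yl member 29.1 kcal/mol; the difference comes to 1.3 kcal/mol, and the lower value belongs to the 3-furyl member.

On paper, the oxazol-2-yl member's reaction forwards and the 3-furyl member's backwards add up to an exchange, whose energy is the oxazol-2-yl member's reaction energy less the 3-furyl member's.

Between B3LYP-D3(BJ)/def2-SVP and ωB97M-V/def2-TZVP the shifts in reaction energy are -6.6 kcal/mol for the 3-furyl member, -6.7 kcal/mol for the oxazol-2-yl member; the difference was +1.4 kcal/mol and becomes +1.3 kcal/mol: a change of 0.1 kcal/mol.

For 320 pairs from 264 reactions of the class, signs aside, the median is 4.5 kcal/mol for a reaction energy's shift and 0.5 kcal/mol for a difference's change, and 1.1 kcal/mol bounds the change in eight pairs out of ten; for the 192 pairs that can be ranked at B3LYP-D3(BJ)/def2-SVP, the ranking at ωB97M-V/def2-TZVP is the same in 148, reversed in none and too close to call in 44; that count includes this pair.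

In the case of one more pair from this class, estimate the difference at ωB97M-V/def2-TZVP by the one at B3LYP-D3(BJ)/def2-SVP; eight times out of ten the two lie within 1.1 kcal/mol; the lower member stays the lower in 148 of 192 pairs that can be ranked; single reaction energies are shifted at least twice as much, 4.5 kcal/mol against 0.5 kcal/mol in the median; agreement between the two settings is counted; the accuracy of either level is a separate matter.

In this pair the difference changes by 0.1 kcal/mol, within the rule's 1.1 kcal/mol; the 3-furyl member stays the lower member, at B3LYP-D3(BJ)/def2-SVP and at ωB97M-V/def2-TZVP.

How often such an estimate holds was counted on some computed cases of the class; for further cases it may hold less often.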